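The reactant `Nc1n[nH]c(N)c1N` is a five-membered ring of three carbons and two adjacent nitrogens, and an amino group stands on each of the three carbons. With labels it reads `N[c:7]1[n:4][nH][c:8](N)[c:5]1N`. N4 is the ring nitrogen that carries no hydrogen, and its neighbour in the ring carries one. C7 is bonded to N4 and to C5. C8 is bonded to C5 and to the nitrogen that bears the hydrogen.

The product `N[C:7]1=[C:5](N)[C:8]2(N)N[N:4]12` has two fused rings. The new bond C8-N4 forms across the old ring. It closes a three-membered ring made of C8, N4 and the nitrogen with the hydrogen. The other ring has four atoms: C7, C5, C8 and N4. In the drawing of the product, C8 has four single bonds, one of them to its amino group, and C7-C5 is the one double bond that remains. One bond forms, and the drawings show none that breaks.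

How high is the barrier of such a closure, and what can be said about it from related reactions alone? By what are those reactions one group?

What makes these reactions one class: C8-N4 forms, and C8-C5 and C7-C5 and C7-N4 change their bond order; one reactant molecule; the RGD1 data set, computed anew at B3LYP-D3(BJ)/def2-SVP. Nothing else is shared by rule. The numbers of the class are counted over the 43 reactions of this class from the RGD1 data set that we have computed anew, each with a path of our own that joins its two ends.

An estimate from such a card takes the median of the other members, and its worth is tested on the members themselves. An energy is now needed, and what follows is electronic energy at ωB97M-V/def2-TZVP on geometries from B3LYP-D3(BJ)/def2-SVP in the gas phase wherever nothing else is named, with each barrier counted from the minimum at the reactant end of the path. The test over the members yields a mean absolute error of 6.6 kcal/mol for the card's own estimate of the barrier in electronic energy (the median of the other members), each member left out in turn. In the same count, for 23% of the members the left-out estimate lies within two kcal/mol of the calculated barrier.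

How high do the barriers of the class lie? The anchor is a median barrier of the class of 95.5 kcal/mol in electronic energy above the minimum at the reactant end of the path. The spread around it is marked at one end by a 10th-percentile barrier of the class of 81.3 kcal/mol and at the other by a 90th-percentile barrier of the class of 104.3 kcal/mol.

What does this give for the triamino compound at hand? Set against the calculation, the class card's estimate of 95.5 kcal/mol for the barrier in electronic energy above the minimum at the reactant end of the path at ωB97M-V/def2-TZVP//B3LYP-D3(BJ)/def2-SVP in the gas phase, made without this reaction, came out 15.8 kcal/mol too high. The saddle point located for this reaction has a barrier of 79.7 kcal/mol in electronic energy above the minimum at the reactant end of the path at ωB97M-V/def2-TZVP//B3LYP-D3(BJ)/def2-SVP in the gas phase. The bicyclic product is reached with a reaction energy of 70.1 kcal/mol in electronic energy between the minima at the two ends of the path at ωB97M-V/def2-TZVP//B3LYP-D3(BJ)/def2-SVP in the gas phase. On the position of the saddle point along the path, the transition state is central.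

How far apart are C8 and N4 when the energy is at its top? Over the class, the calculations find a median C8-N4 length of 1.88 Å at the transition states of the class and a 10th-percentile C8-N4 length of 1.82 Å. For the present case, the class card's estimate of 1.88 Å for C8-N4 at the transition state, made without this reaction, came out 0.06 Å too long. The optimised saddle point itself has a C8-N4 distance of 1.82 Å at the transition state.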